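The structures: `C=[C:1](C/[C:5](C)=[C:2](\N)O)[OH:3]>>C=[C:1]1C[C:5]1(C)[C:2](N)(O)[OH:3]`.

The forecaster thought of a hydroxyl group on the move. In its reading C1 would attack C5 while O3 would leave C1 and settle on C2, all in one motion.

What does the drawing itself say? C1 carries O3 and a methylene end, and one carbon links it to C5. C5 bears a methyl group and is double-bonded to C2, which carries an amino group and a hydroxyl group. On the right of the arrow, C1, C5 and the linking carbon make a three-membered ring. The methylene end stays on C1, and C2 now carries an amino group and two hydroxyl groups. C1-C5 forms, C2-O3 forms, C1-O3 breaks and C2-C5 drops to a single bond.

What should such a shift cost? The forecaster judged the motion to be awkward because the oxygen would have to bridge two carbons not yet bonded to each other. It expected the departure of the oxygen from an enol carbon to be costly. The new three-membered ring should add to that bill. The forecaster thought that three heteroatoms on one saturated carbon would make a poor arrangement. It concluded that the product should lie well above the reactant. The forecaster argued that all these costs should enter the barrier.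

What should the saddle point look like? The forecaster reasoned that the transition state should resemble that poor product. It concluded that the position would be late, with both new bonds well along and the leaving bond largely broken. It expected C1-C5 to sit at a distance typical of closure to a three-membered ring. It expected C2-O3 to sit at a similar distance.

How high is the pass, then? Unless something else is named, an energy here is an electronic energy at ωB97M-V/def2-TZVP on geometries from B3LYP-D3(BJ)/def2-SVP in the gas phase, and a barrier is counted from the minimum at the reactant end of the path. The two ends of the path come first, and the calculation finds a reaction energy in electronic energy between the minima at the two ends of the path at ωB97M-V/def2-TZVP//B3LYP-D3(BJ)/def2-SVP in the gas phase that comes to 11.6 kcal/mol. The saddle point itself has a single imaginary frequency of 680i cm-1, and the path has a single stage. The climb comes out as an 82.2 kcal/mol barrier in electronic energy above the minimum at the reactant end of the path at ωB97M-V/def2-TZVP//B3LYP-D3(BJ)/def2-SVP in the gas phase. The blind forecast of 57.0 kcal/mol for the barrier in electronic energy above the minimum at the reactant end of the path at ωB97M-V/def2-TZVP//B3LYP-D3(BJ)/def2-SVP in the gas phase came out 25.2 kcal/mol too low.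

What are the distances? The ring closure comes first, where the optimised structures have C1-C5 measuring 1.47 Å at the product end of the path and C1-C5 measuring 1.58 Å at the transition state. The forecast of 2.05 Å for C1-C5 came out 0.47 Å too long.

The oxygen's new partner is next, and the computed geometries have C2-O3 measuring 1.40 Å at the product end of the path and C2-O3 measuring 2.08 Å at the transition state. The forecast of 2.05 Å for C2-O3 came out 0.03 Å too short, which counts as a hit.

The oxygen's bond to C1 remains, with C1-O3 measuring 1.37 Å at the reactant end of the path and C1-O3 measuring 1.71 Å at the transition state. C1-O3 at the transition state, 1.71 Å, is shorter than C2-O3, 2.08 Å.

Which atoms carry the motion across the saddle point? Of the stretching of the three forming and breaking bonds in the imaginary mode, C1-O3 makes up 62%. Next, of the stretching of the three forming and breaking bonds in the imaginary mode, C2-O3 makes up 27%, and of the stretching of the three forming and breaking bonds in the imaginary mode, C1-C5 makes up 11%.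

Where does the charge sit? A word on the measure comes here: the charges are IAO charges and the bond orders are of Wiberg's kind, in the IAO basis, at B3LYP-D3(BJ)/def2-SVP. The migrating oxygen has O3 with a charge of -0.48 e at the reactant end of the path and O3 with a charge of -0.63 e at the transition state. Its new partner has C2 with a charge of 0.29 e at the reactant end of the path and C2 with a charge of 0.45 e at the transition state.

How far has each bond come? The saddle point has C1-C5 with a bond order of 0.78, C2-O3 with a bond order of 0.27 and C1-O3 with a bond order of 0.55. Beside them stands C2-C5 with a bond order of 1.04. C1-C5 has covered 80% of the way to its product bond order, while C2-O3 has covered 28% of the way to its product bond order. C1-O3 has covered 48% of the way to its product bond order. At the transition state, C2-O3 is less advanced than C1-C5, and C1-C5 is further along than C1-O3 at the transition state. The three forming and breaking bonds have made 52% of their change in bond order on average at the transition state. The blind forecast that the transition state would be late does not hold: the saddle point is central.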